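`[CuH:1]<-1(<-[CH2:4]=[CH:2]1[C@@]1(C)[C@H](C(COC(=O)c2ccccc2)=C)C[C@@H](CC1)C(=C)C)(<-[P](C)(C)C)<-[P](C)(C)C`

You asked what this step does, and the answer starts next to copper, where a hydride, H1, and a vinyl group, C2-C4, share the metal. Here is the step: `[CuH:1]<-1(<-[CH2:4]=[CH:2]1[C@@]1(C)[C@H](C(COC(=O)c2ccccc2)=C)C[C@@H](CC1)C(=C)C)(<-[P](C)(C)C)<-[P](C)(C)C>>[Cu:1](<-[P](C)(C)C)(<-[P](C)(C)C)[CH2:4][CH2:2][C@@]1(CC[C@@H](C(=C)C)C[C@H]1C(COC(c1ccccc1)=O)=C)C`. Arrows in the drawing mark ligand atoms that lend electrons to the metal, and arrows from neighbouring carbons stand together for one side-on hold. At the start Cu1 carries two trimethylphosphine ligands. The vinyl group hangs from a carbon of a six-membered carbon ring, and that same ring carbon bears a methyl group. Elsewhere the ring carries an isopropenyl group and an alkenyl arm that ends in a benzoate ester. The drawing shows an insertion of an alkene into a copper-hydrogen bond that leaves copper on the end carbon. In the drawing C2-H1 forms while Cu1-H1 and Cu1-C2 break. The ring and its other groups stay as drawn from start to end.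

Now the questions the drawing leaves open. Which carbon of the vinyl group takes H1, and who decided that? The drawing fixed the direction of addition, the calculation did not choose it, and the direction with Cu1 on C2 is not told here. The isopropenyl group and the arm each hold an alkene of their own, and the arm holds an ester as well. Does the hydride go to one of those first? Whether the hydride would take another group of the molecule first was not examined. Which spin state applies? All three points were computed with paired spins, as a singlet.

Before the values, here is their origin. A neural network potential named OrbMol v2 yielded structures and energies; the potential was trained to reproduce ωB97M-V/def2-TZVPD, and a small network, taught at that level on copper hydride insertions that leave copper on the inner carbon and on like steps at other metals, but on none that leave copper on the end carbon, corrected both geometries and energies. Now follow the shape along the step. Cu1-H1 goes from 1.60 Å in the starting form to 1.62 Å at the top of the barrier. In the starting form Cu1-C2 is 2.24 Å, at the top of the barrier 2.14 Å. Next look at the vinyl group itself. C2-C4 passes from 1.36 Å in the starting form to 1.42 Å at the top of the barrier. How far has H1 travelled towards C2? C2-H1 is 1.68 Å at the top of the barrier. What about the final form? No bond lengths are given for the end, as too few were checked.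

Now the energies. The scale is gas-phase electronic energy, from the starting minimum. The path crosses a 9.8 kcal/mol barrier. The path started from a single initial conformer. Where does it finish? The step ends 12.3 kcal/mol below its start. One caution goes with both values. The electronic energies contain no zero-point energy, while a hydrogen moves in this step.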